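Question: follow the fragmentation `C#[C:6][CH2:5][CH:3](C)[C:1](C)=O>>C[CH:3]=[CH2:5].C#[C:6][C:1](C)=O` along its computed path, and say where the transition state lies, in what order the bonds change and how high the barrier is.

Start at the reactant end, with every bond as drawn. The reactant `C#[C:6][CH2:5][CH:3](C)[C:1](C)=O` is a chain. The carbonyl carbon C1 carries a methyl group and the oxygen, and it is bonded to C3. C3 carries a methyl group of its own and is bonded to the methylene carbon C5. C5 is bonded to C6, the inner carbon of the terminal alkyne. C1 and C6 are the two ends of this four-carbon run and have no bond to each other.

The products are `C[CH:3]=[CH2:5]` and `C#[C:6][C:1](C)=O`. Reading them against the reactant names the changes. C1-C6 forms, which puts the acetyl group directly on the alkyne. C3-C1 breaks and C5-C6 breaks, which frees C3 and C5 from both neighbours. C3-C5 rises to a double bond and becomes the alkene of the propene product. At the transition state the reacting atoms C1, C3, C5 and C6 make up a ring of four atoms.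

Three things are open. Where on the path does the transition state lie? Does the new bond change in company with the bond from C3 to the carbonyl carbon, or does one of them go ahead? How high is the barrier?

Two conventions come before any number. On bonding, the bond orders are of Wiberg's kind, in the IAO basis. On energies, what follows is electronic energy at B3LYP-D3(BJ)/def2-SVP in the gas phase wherever nothing else is named, with each barrier counted from the minimum at the reactant end of the path.

Now move along the path. The thing to look at on the way up is the distance between the two chain ends, set beside the two bonds that are to be given up. In the calculation, at 25% of the stretch of the path in which the bonds change the electronic energy at B3LYP-D3(BJ)/def2-SVP in the gas phase is 59.7 kcal/mol above the minimum at the reactant end of the path, with C1-C6 at 1.87 Å (bond order 0.32), C3-C1 at 1.62 Å (0.87), C5-C6 at 1.68 Å (0.87).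

Next comes the position of the top, and the computed path shows that the transition state lies at 51% of the stretch of the path in which the bonds change. By the other measure, judged by how far the bond changes have come, the transition state is central.

Beyond the top, look at the same three contacts again, now close to the product end, where the acetyl group and the alkyne belong to one molecule and C3 and C5 to the other. There, at 95% of the stretch of the path in which the bonds change the electronic energy at B3LYP-D3(BJ)/def2-SVP in the gas phase is 48.7 kcal/mol above the minimum at the reactant end of the path, with C1-C6 at 1.47 Å (bond order 0.99), C3-C1 at 2.34 Å (0.08), C5-C6 at 2.33 Å (0.07).

What is the sequence of the new bond and the bond at the carbonyl carbon? As for these two, along the path C1-C6 changes before C3-C1.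

What remains is the height. The top of this path stands for an 86.7 kcal/mol barrier in electronic energy above the minimum at the reactant end of the path at B3LYP-D3(BJ)/def2-SVP in the gas phase. A single-point energy on the same geometries yields a 92.0 kcal/mol barrier in electronic energy above the minimum at the reactant end of the path at ωB97M-V/def2-TZVP//B3LYP-D3(BJ)/def2-SVP in the gas phase.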